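I start with what is drawn. One molecule is `CC(C)/[CH:6]=[N+:7](/C)[CH2-:3]`. C6 carries an isopropyl group and a hydrogen. C3 is a bare methylene end with the formal negative charge. N7 sits between them, carries a methyl group and the formal positive charge, and is doubly bonded to C6. The other molecule is `c1coc([C:4]#[CH:1])n1`. It is a terminal alkyne. C4 carries an oxazole ring, joined through the ring carbon between oxygen and nitrogen. C1 carries only a hydrogen.

So each molecule brings one substituted reacting carbon and one unsubstituted one. The two ends of the carbon-nitrogen-carbon chain, C3 and C6, have to bond to the two carbons of the triple bond, C1 and C4. I see two ways to pair them.

One way is `CC(C)/[CH:6]=[N+:7](/C)[CH2-:3].c1coc([C:4]#[CH:1])n1>>CC(C)[C@@H:6]1[N:7](C)[CH2:3][C:4](c2ncco2)=[CH:1]1`. Here C6-C1 forms and C3-C4 forms. This is the substituted carbon at unsubstituted carbon path. The other way is `CC(C)/[CH:6]=[N+:7](/C)[CH2-:3].c1coc([C:4]#[CH:1])n1>>CC(C)[C@H:6]1[N:7](C)[CH2:3][CH:1]=[C:4]1c1ncco1`. Here C6-C4 forms and C3-C1 forms. This is the substituted carbon at substituted carbon path, with the isopropyl group and the oxazole ring on neighbouring ring carbons. Either way a ring of five atoms closes: C6, N7, C3 and the two alkyne carbons. Either way C6-N7 drops to a single bond. The double bond of the new ring lies between C1 and C4.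

What would one expect from these structures alone? The forecaster reasoned that the isopropyl group and the oxazole ring would get in each other's way when C6 bonds to C4. It thought that the other pairing would keep them apart. The forecaster argued that the oxazole ring would pull electron density out of the triple bond. C1 should then be the better acceptor site, with the larger coefficient in the empty orbital. C6 was thought to be the more electron-rich end of the chain, probably by mistake, as that end is more likely the bare methylene, C3. On the forecaster's premise, both forming bonds of the C6-C1 pairing should then be well matched. The forecaster expected that the path forming C6-C1 and C3-C4 would have the lower barrier.

Here the level is ωB97M-V/def2-TZVP//B3LYP-D3(BJ)/def2-SVP in the gas phase, energies are told in electronic energy and a barrier is measured from the separated molecules, save where something else is named. The blind forecast that the substituted carbon at unsubstituted carbon path would have the lower barrier does not hold: the barrier in electronic energy above the separated molecules at ωB97M-V/def2-TZVP//B3LYP-D3(BJ)/def2-SVP in the gas phase on the substituted carbon at substituted carbon path, -3.4 kcal/mol, and that on the substituted carbon at unsubstituted carbon path, -3.4 kcal/mol, are about the same.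

I write down the gap as one number. The barrier in electronic energy above the separated molecules at ωB97M-V/def2-TZVP//B3LYP-D3(BJ)/def2-SVP in the gas phase of the substituted carbon at unsubstituted carbon path and that of the substituted carbon at substituted carbon path lie 0.0 kcal/mol apart, which counts as about the same. The substituted carbon at unsubstituted carbon path and the substituted carbon at substituted carbon path lie too close to name a winner.

Now I follow each path to its transition state. In both, the reacting atoms form a ring of five atoms. I need a measure of how far each new bond has come. Bond orders are Wiberg bond orders in the IAO basis, at B3LYP-D3(BJ)/def2-SVP.

I take the path that joins C6 to C1. C6-C1 has covered 19% of the way to its product bond order at the transition state of the substituted carbon at unsubstituted carbon path, and C3-C4 has covered 12% of the way to its product bond order.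

Now the path that joins C6 to C4. C6-C4 has covered 9% of the way to its product bond order at the transition state of the substituted carbon at substituted carbon path, and C3-C1 has covered 22% of the way to its product bond order.

I set the two saddle points side by side. The mean share of their change in bond order that the two forming bonds have made at the transition state of the substituted carbon at substituted carbon path, 15%, and that at the transition state of the substituted carbon at unsubstituted carbon path, 15%, are about the same. Then I ask about the balance between the two forming bonds. The synchronicity at the transition state of the substituted carbon at unsubstituted carbon path, 0.75, is larger than that at the transition state of the substituted carbon at substituted carbon path, 0.60. As to where each saddle point stands along its path, the transition state is early in both paths.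

Then the products. The two rings are isomers, drawn as `CC(C)[C@H]1C=C(c2ncco2)CN1C` and `CC(C)[C@@H]1C(c2ncco2)=CCN1C`. The reaction energy in electronic energy between the separate, relaxed molecules of the two sides at ωB97M-V/def2-TZVP//B3LYP-D3(BJ)/def2-SVP in the gas phase on the substituted carbon at substituted carbon path, -93.5 kcal/mol, and that on the substituted carbon at unsubstituted carbon path, -93.9 kcal/mol, are about the same.

One last check on the barriers. The barrier in electronic energy above the separated molecules at B3LYP-D3(BJ)/def2-SVP in the gas phase on the substituted carbon at unsubstituted carbon path, -6.8 kcal/mol, is higher than that on the substituted carbon at substituted carbon path, -8.4 kcal/mol.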